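`c1ccc([C:2](=[O:8])[SiH3:7])cc1`

Let us look at what is on the board. C2 carries a phenyl ring, the silyl group through Si7, and a double bond to O8. Si7 holds three hydrogens besides C2, and O8 has no other neighbour. Here is the step as we draw it: `c1ccc([C:2](=[O:8])[SiH3:7])cc1>>c1ccc([C:2][O:8][SiH3:7])cc1`. On the right-hand side the phenyl ring stays on C2, Si7 sits on O8, and C2 has just two neighbours, the ring and O8. As drawn, from left to right, this step is a 1,2-shift of silicon from carbon to oxygen in an acylsilane. Reading the drawing, we see Si7-O8 form and Si7-C2 break, and C2-O8 drops to a single bond.

What would someone with only these structures say? The forecaster reasoned that making a carbene at C2 must cost energy. It reasoned that the lone pair on O8 and the phenyl ring should soften that cost. The forecaster expected the new silicon-oxygen bond to offset part of the lost pi bond and silicon-carbon bond. The forecaster concluded that the step should be clearly uphill but not prohibitive. The forecaster pictured silicon bridging C2 and O8 at the saddle point. It reasoned that silicon's tolerance of pentacoordination should keep the cost of that bridge moderate. The saddle point was expected to lie above the product.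

Now we need numbers, and one saddle point carries several of them, all correct. Unless something else is named, an energy here is an electronic energy at ωB97M-V/def2-TZVP on geometries from B3LYP-D3(BJ)/def2-SVP in the gas phase, and a barrier is counted from the reactant at its lowest located minimum. For our step the calculation gives a 28.3 kcal/mol barrier in electronic energy above the reactant at its lowest located minimum at ωB97M-V/def2-TZVP//B3LYP-D3(BJ)/def2-SVP in the gas phase. The blind forecast of 29.0 kcal/mol for the barrier in electronic energy above the reactant at its lowest located minimum at ωB97M-V/def2-TZVP//B3LYP-D3(BJ)/def2-SVP in the gas phase lies 0.7 kcal/mol over the calculated value and counts as a hit.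

Let us walk through the kinds of energy, one at a time. With the zero-point term we reach a 28.0 kcal/mol barrier in electronic energy with zero-point energy above the reactant at its lowest located minimum at ωB97M-V/def2-TZVP//B3LYP-D3(BJ)/def2-SVP in the gas phase. Enthalpy comes next, with a 27.4 kcal/mol barrier in enthalpy above the reactant at its lowest located minimum at ωB97M-V/def2-TZVP//B3LYP-D3(BJ)/def2-SVP in the gas phase. The free energy of activation is the difference in free energy between the saddle point and the reactant, and it is the quantity that enters a rate constant. Here we write down a 28.8 kcal/mol barrier in free energy (harmonic, 1 atm) above the reactant at its lowest located minimum at ωB97M-V/def2-TZVP//B3LYP-D3(BJ)/def2-SVP in the gas phase. Treating the low modes separately, we have a 28.4 kcal/mol barrier in free energy (low modes after Grimme, 1 atm) above the reactant at its lowest located minimum at ωB97M-V/def2-TZVP//B3LYP-D3(BJ)/def2-SVP in the gas phase. The standard state is the last thing on this list: we have a 28.8 kcal/mol barrier in free energy (harmonic, 1 M) above the reactant at its lowest located minimum at ωB97M-V/def2-TZVP//B3LYP-D3(BJ)/def2-SVP in the gas phase, and beside it a 28.4 kcal/mol barrier in free energy (low modes after Grimme, 1 M) above the reactant at its lowest located minimum at ωB97M-V/def2-TZVP//B3LYP-D3(BJ)/def2-SVP in the gas phase.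

Now we keep the geometries and change the method. The barrier in electronic energy above the reactant at its lowest located minimum in the gas phase, always with the saddle point and the minima on both sides as optimised at B3LYP-D3(BJ)/def2-SVP, comes to 35.0 kcal/mol at B3LYP-D3(BJ)/def2-SVP, 34.9 kcal/mol at PBE0-D3(BJ)/def2-SVP, 30.9 kcal/mol at PBE0-D3(BJ)/def2-TZVP, 35.2 kcal/mol at ωB97X-D/6-311+G(d,p) and 28.3 kcal/mol at ωB97M-V/def2-TZVP. We can also read each entry against the level that made the geometries. First, in electronic energy in the gas phase, the change from B3LYP-D3(BJ)/def2-SVP to PBE0-D3(BJ)/def2-SVP//B3LYP-D3(BJ)/def2-SVP moves the barrier, counted from the reactant at its lowest located minimum, by 0.1 kcal/mol, which counts as about the same. Next, in electronic energy in the gas phase, the change from B3LYP-D3(BJ)/def2-SVP to PBE0-D3(BJ)/def2-TZVP//B3LYP-D3(BJ)/def2-SVP lowers the barrier, counted from the reactant at its lowest located minimum, by 4.1 kcal/mol. Then, in electronic energy in the gas phase, the change from B3LYP-D3(BJ)/def2-SVP to ωB97X-D/6-311+G(d,p)//B3LYP-D3(BJ)/def2-SVP moves the barrier, counted from the reactant at its lowest located minimum, by 0.2 kcal/mol, which counts as about the same.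

Where does the step lead? The path ends at a 26.3 kcal/mol reaction energy in electronic energy between the minima at the two ends of the path at ωB97M-V/def2-TZVP//B3LYP-D3(BJ)/def2-SVP in the gas phase. The geometry's own level gives a 32.9 kcal/mol reaction energy in electronic energy between the minima at the two ends of the path at B3LYP-D3(BJ)/def2-SVP in the gas phase. The separate molecules show a 26.3 kcal/mol reaction energy in electronic energy between the separate, relaxed molecules of the two sides at ωB97M-V/def2-TZVP//B3LYP-D3(BJ)/def2-SVP in the gas phase. As to the energy of the step itself, the blind forecast of 19.0 kcal/mol for the reaction energy in electronic energy between the separate, relaxed molecules of the two sides at ωB97M-V/def2-TZVP//B3LYP-D3(BJ)/def2-SVP in the gas phase lies 7.3 kcal/mol under the calculated value.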